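Notes on two reactions. The isopropyl member: `CC(C)[N:1]=[N+:3]=[N-:4].C[C:7]#[C:9]Br>>CC(C)[n:1]1[n:3][n:4][c:9](Br)[c:7]1C`. The tert-butyl member: `CC(C)(C)[N:1]=[N+:3]=[N-:4].C[C:7]#[C:9]Br>>CC(C)(C)[n:1]1[n:3][n:4][c:9](Br)[c:7]1C`. Taken from left to right as drawn, the one reaction is a 1,3-dipolar cycloaddition of an azide to an alkyne and so is the other.

One change between the two: the isopropyl member has an isopropyl group where the tert-butyl member has a tert-butyl group. Left-hand side, in each member: two molecules. One is the azide, `CC(C)[N:1]=[N+:3]=[N-:4]` in the isopropyl member and `CC(C)(C)[N:1]=[N+:3]=[N-:4]` in the tert-butyl member, a chain of three nitrogens, N1, N3 and N4, with a formal plus charge on N3 and a formal minus charge on N4. The other is `C[C:7]#[C:9]Br`, an alkyne with a triple bond between C7 and C9, a methyl group on C7 and bromine on C9. Right-hand side: one molecule each, `C[c:7]1[c:9](Br)[n:4][n:3][n:1]1C(C)C` and `C[c:7]1[c:9](Br)[n:4][n:3][n:1]1C(C)(C)C`, a neutral triazole ring of five atoms, N1, N3, N4, C9 and C7. New on the right: N1-C7 forms and N4-C9 forms, and these two bonds close the ring. Gone: the triple bond C7-C9 and the double bond N1-N3, each now a ring bond; no bond breaks outright. The changed group sits directly on N1 on both sides: at the end of the azide chain on the left, on a ring nitrogen bonded to C7 on the right.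

What is compared throughout is the electronic reaction energy in the gas phase; reactants and products keep the structures optimised at B3LYP-D3(BJ)/def2-SVP, at whichever level their energy is computed; right-hand side less left-hand side, taken between the separate, relaxed molecules of the two sides: that is either member's reaction energy; which member has the lower, that is the more negative, reaction energy is said only for differences above 1.0 kcal/mol.

Taken at B3LYP/def2-SVP, the reaction energy is -69.7 kcal/mol in the isopropyl member's case and -65.3 kcal/mol in the tert-butyl member's: the isopropyl member is lower in reaction energy by 4.4 kcal/mol.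

At B3LYP-D3(BJ)/def2-SVP the isopropyl member shows a reaction energy of -77.1 kcal/mol, the tert-butyl member one of -73.6 kcal/mol; the difference comes to 3.5 kcal/mol, and the lower value belongs to the isopropyl member.

Subtracting the isopropyl member's reaction energy from the tert-butyl member's gives the energy of a formal exchange: the tert-butyl member's reaction forwards, the isopropyl member's backwards.

The isopropyl member's reaction energy shifts by -7.4 kcal/mol between B3LYP/def2-SVP and B3LYP-D3(BJ)/def2-SVP; the tert-butyl member's shifts by -8.3 kcal/mol; the difference between the two changes by 0.9 kcal/mol, from +4.4 kcal/mol to +3.5 kcal/mol.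

For 420 pairs from 327 reactions of the class, this change of level shifts a reaction energy by 6.4 kcal/mol and the difference within a pair by 0.5 kcal/mol, median sizes; in eight pairs out of ten the difference changes by at most 1.0 kcal/mol; a lower member is named at B3LYP/def2-SVP in 267 pairs; at B3LYP-D3(BJ)/def2-SVP that member stays lower in 229, gives way in 3, and the call is too close in 35; that count includes this pair.

Looking ahead to the next pair of this class, take the difference as it stands at B3LYP/def2-SVP and use that value at B3LYP-D3(BJ)/def2-SVP: eight pairs out of ten stay within 1.0 kcal/mol; in 229 of the 267 ranked pairs the lower member stays the same; one reaction energy alone shifts by 6.4 kcal/mol in the median, at least double the 0.5 kcal/mol of a difference; what is measured is the change of level, not the error of either level.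

The rule, applied to this pair, misses by 0.9 kcal/mol, within the 1.0 kcal/mol allowed; the isopropyl member stays the lower member, at B3LYP/def2-SVP and at B3LYP-D3(BJ)/def2-SVP.

How often such an estimate holds was counted on some computed cases of the class; for further cases it may hold less often.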